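`[Cu:3]<-1(<-[CH2:4]=[CH:2]1CS(c1nnc(o1)-c1cc(OC)c(OC)c(OC)c1)(=O)=O)(<-[P:1](C)(C)c1ccccc1)[B:5]1OC(C)(C)C(O1)(C)C`

A: The organic partner is an alkene, C2-C4, held side-on on Cu3, and C2 carries a sulfonylmethyl group ending in an oxadiazole ring with a trimethoxyphenyl group.

B: The step, from start to end, reads `[Cu:3]<-1(<-[CH2:4]=[CH:2]1CS(c1nnc(o1)-c1cc(OC)c(OC)c(OC)c1)(=O)=O)(<-[P:1](C)(C)c1ccccc1)[B:5]1OC(C)(C)C(O1)(C)C>>[Cu:3]([C@H:2](CS(=O)(=O)c1nnc(-c2cc(c(OC)c(OC)c2)OC)o1)[CH2:4][B:5]1OC(C(O1)(C)C)(C)C)<-[P:1](c1ccccc1)(C)C`. Cu3 also holds a pinacol boryl group through B5. The ligands on Cu3 at the start include dimethylphenylphosphine.

A: The step is the shift of a boryl group from copper to the end carbon of a bound alkene.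

B: As the drawing has it, C4-B5 forms while Cu3-B5 and Cu3-C4 break. At the end Cu3 holds C2 as an alkyl carbon, with the phosphine on it. All three points were treated as singlets.

A: Energies and coordinates come from a neural network potential named OrbMol v2; OrbMol v2 imitates ωB97M-V/def2-TZVPD, and a small network taught at this level on like steps corrected both geometries and energies.

B: The direction of addition was set by the drawing and not found by the calculation, and the direction that puts Cu3 on C4 is not part of this account. No other reactive group of the molecule was tested.

A: The forecaster saw the structures, the type of step, the method and a remark on the start, but no number. The forecaster judged the boryl group an electron-rich donor with an empty p orbital open to attack by C4, and it reasoned that the alkene, already held side-on, was well set up for a cyclic migration. It regarded the phosphine as a compact, modest donor, offering less push and less protection than a bulky carbene, and expected it to stay on copper while the metal drifted towards a nearly linear arrangement in the product. It reasoned that the electron-poor sulfonylmethyl group made the alkene a better acceptor and stabilised the growing bond between C2 and copper, which took on carbanion-like character. It expected a low barrier, with boron going to the unhindered terminal carbon, a side-on complex only moderately stabilised, and a pinacol boryl group needing only a small rotation. It judged the saddle point early to middling, with Cu3-B5 stretched only modestly. It reasoned that a weak copper-boron bond and an alkene pi bond were being traded for strong carbon-boron and carbon-copper sigma bonds, and it expected a strongly downhill step, perhaps helped by a sulfonyl oxygen touching copper in the product.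

B: What did the calculation give for the barrier?

A: Barriers count from the starting minimum, as gas-phase electronic energy. The step passes through a saddle point 6.8 kcal/mol above the start. The path was followed from one starting conformer. For the barrier the guess stood at 9.0 kcal/mol, 2.2 kcal/mol too high.

B: And the overall energy?

A: The step ends 27.5 kcal/mol below its start. On end minus start the forecaster gave -25.0 kcal/mol, which is 2.5 kcal/mol too high. That leaves 34.3 kcal/mol for the reverse step.

B: What happens along Cu3-B5?

A: Cu3-B5 passes from 2.02 Å in the first minimum to 2.03 Å at the transition state. The guess of 2.14 Å for Cu3-B5 at the saddle turned out 0.11 Å too long.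

B: Which lengths follow the alkene carbons?

A: At the saddle point Cu3-C4 is 1.96 Å; it is 1.98 Å in the first minimum and 2.78 Å in the second minimum. At the transition state C2-C4 reads 1.47 Å; it is 1.40 Å in the first minimum and 1.55 Å in the second minimum. Cu3-C2 stands at 2.02 Å in the transition state, against 2.07 Å in the first minimum and 1.96 Å in the second minimum.

B: And the phosphine?

A: Cu3-P1 runs from 2.22 Å through 2.17 Å at the saddle to 2.21 Å.

B: What about the new bond to boron?

A: In the second minimum C4-B5 is 1.56 Å. No length is given for C4-B5 in the transition structure, where the method is less certain.

B: The other steps of the cycle were left out.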